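What does each atom do when this chlorinated diene meets the thiocarbonyl compound, and how high is the barrier of the step?

Start with the groups on and beside the reacting atoms in `Cl[C:1]1=[CH:2]C[CH:9]=[CH:6]1.c1ccc([C:5](c2ccccc2)=[S:3])cc1>>Cl[C:1]1=[CH:6][C@H:9]2C[C@@H:2]1[C:5](c1ccccc1)(c1ccccc1)[S:3]2`. As drawn, from left to right, this step is a hetero-Diels-Alder reaction of a diene with a thiocarbonyl compound.

The diene is a five-membered ring of carbon atoms that holds two double bonds, C2-C1 and C6-C9, with C1-C6 as the single bond between them. Its two ends, C2 and C9, each bear one hydrogen, and both are bonded to the ring's methylene carbon. The chlorine atom sits on C1, right beside the end C2, while C6, the neighbour of the other end, bears a hydrogen. In the partner, C5 is doubly bonded to S3 and bears two phenyl groups, and S3 bears nothing further.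

Now the changes. C2-C5 forms, linking one diene end to the carbon of the partner, and C9-S3 forms, linking the other end to sulfur. C5-S3 drops to a single bond. C2-C1 drops to a single bond, and C6-C9 drops to a single bond. C1-C6 rises to a double bond, which carries the chlorine atom on C1.

The product `Cl[C:1]1=[CH:6][C@H:9]2C[C@@H:2]1[C:5](c1ccccc1)(c1ccccc1)[S:3]2` has a new six-membered ring of C1, C6, C9, S3, C5 and C2, with the methylene carbon bridging C2 and C9. C5 is now a saturated carbon bonded to C2, S3 and two phenyl groups, and S3 is a ring sulfur between C5 and C9.

Harmonic frequencies, geometries and energies all come from B3LYP-D3(BJ)/def2-SVP, gas phase; both barriers are heights above the separated molecules; throughout this class two molecules meet at the saddle point. No vibration is ever at rest; what all of them keep at absolute zero is the zero-point energy, and its change enters the barrier. With zero-point energy the barrier of this step reads 5.4 kcal/mol, in electronic energy 4.1 kcal/mol: they differ by the correction, +1.3 kcal/mol. Over 148 counted steps of the class: a median correction of +1.4 kcal/mol, +0.9 kcal/mol to +1.8 kcal/mol for four in five; this step's correction lies inside that range. Adding 1.4 kcal/mol to the electronic barrier of each of these steps gave the one with zero-point energy to within 0.5 kcal/mol in at least four cases in five: the margin to keep. Applied here the rule yields 5.5 kcal/mol, the calculation 5.4 kcal/mol; that leaves 0.1 kcal/mol, which is inside the margin.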